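What bonds change when methylmalonamide rearranges in `C[CH:7]([C:1](N)=[O:3])[C:8](N)=O>>C/[CH:7]=[C:1](\N)[O:3][C:8](N)=O`, and what stands at each reacting atom? In `C[CH:7]([C:1](N)=[O:3])[C:8](N)=O` the carbon C7 bears one hydrogen, a methyl group and two primary amide groups, whose carbonyl carbons are C1 and C8; C1 bears the carbonyl oxygen O3 and an amino group, and C8 bears a carbonyl oxygen of its own and an amino group. The class of this step gathers steps that start from one molecule, drawn from two public data sets and recomputed at one level, in each of which, as here, a carbon-oxygen bond forms, a carbon-carbon bond breaks, a carbon-carbon single bond becomes a double bond and a carbon-oxygen double bond becomes a single bond. The class takes in which changing bonds share an atom and leaves out all else in a structure; in size the members go up to 10 non-hydrogen atoms. Here the carbon-oxygen bond that forms is C8-O3, which joins the carbonyl carbon of one amide group to the carbonyl oxygen of the other. The carbon-carbon bond that breaks is C7-C8, the link between C7 and that same carbonyl carbon. C7-C1 rises to a double bond, and C1-O3 drops to a single bond. At the saddle point the reacting atoms C7, C1, O3 and C8 form a ring of four atoms. In the product `C/[CH:7]=[C:1](\N)[O:3][C:8](N)=O`, O3 is an oxygen bridge between C1 and C8; C7 now bears its hydrogen, its methyl group and the double bond to C1; C1 bears the amino group and O3 on that double bond; and C8, with its carbonyl oxygen and amino group, is the carbon of a carbamate group on O3. In this class one molecule passes through the saddle point; its barriers here are measured from the minimum at the reactant end of the path, at B3LYP-D3(BJ)/def2-SVP, on that level's own geometries and harmonic frequencies, the gas ideal at 1 atm, 298.15 K. The Gibbs free energy of activation is the electronic barrier plus the changes in zero-point energy and thermal enthalpy, plus the entropy term, which is minus the temperature times the change in entropy. This step has an electronic barrier of 67.6 kcal/mol; in free energy it stands at 65.0 kcal/mol: a correction of -2.6 kcal/mol. Taken alone the entropy term amounts to -0.1 kcal/mol; with one molecule, translation is kept and rotation nearly so, and what changes is vibration. Four in five of 244 counted steps of the class show a correction from -3.2 kcal/mol to -0.4 kcal/mol, median -1.8 kcal/mol; this step's correction lies inside that range. With 1.8 kcal/mol taken off, the electronic barrier met the barrier in free energy within 1.4 kcal/mol in at least four of five counted steps; the same serves for a further step of the class. Here: 65.8 kcal/mol with the median correction, 65.0 kcal/mol by the calculation: 0.8 kcal/mol apart, inside the margin.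

How often such an estimate holds was counted on some computed cases of the class; for further cases it may hold less often.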